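`C[N+:7](C)([C@@H:3](c1ccoc1)[CH:9]=[CH2:8])[O-:1]`

Notes to self, groups first. N7 has a formal plus charge and four substituents: two methyl groups, the oxide oxygen O1 with its formal minus charge, and C3. C3 is a stereocentre as drawn, and it bears one hydrogen, a furan ring attached through a carbon one removed from the ring oxygen, and a vinyl group, with C9 next to it and C8 as the methylene end. The step as drawn: `C[N+:7](C)([C@@H:3](c1ccoc1)[CH:9]=[CH2:8])[O-:1]>>C[N:7](C)[O:1][CH2:8]/[CH:9]=[CH:3]\c1ccoc1`.

The step drawn here, read from left to right, is a [2,3]-Meisenheimer rearrangement of an allylic amine oxide.

Between the labelled atoms, C8-O1 forms, joining the oxide oxygen to the methylene end, and C3-N7 breaks. C8-C9 drops to a single bond, and C9-C3 rises to a double bond. In the product, N7 is a neutral amine nitrogen and O1 a neutral oxygen bridging N7 and C8. C8 is now a saturated methylene on O1 and C9. C3 is now an alkene carbon bearing the furan ring and one hydrogen, with C8 and the ring cis across the new double bond.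

Barriers from the reactant at its lowest located minimum, in electronic energy, in the gas phase, on geometries optimised at B3LYP-D3(BJ)/def2-SVP. -0.4 kcal/mol: by so much this step's barrier moves from M06-2X/def2-TZVP, 23.8 kcal/mol, to ωB97M-V/def2-TZVP, 23.4 kcal/mol. In its class 91 steps are computed alike, median move -1.5 kcal/mol; eight of ten are found in the span from -1.9 kcal/mol to +0.1 kcal/mol: this step lies inside that span. The class moves by -1.5 kcal/mol in the median, by less than its allowance; on a single step the median may help or not; on a next step computed alike the M06-2X/def2-TZVP barrier and the class's median together estimate the barrier that ωB97M-V/def2-TZVP would give, allowance 1.6 kcal/mol: no fewer than eight of ten counted steps lay within the allowance. The bare distance between this step's two barriers is 0.4 kcal/mol; the class's median added gives a sum of 22.3 kcal/mol, 1.1 kcal/mol away: within the allowance; on this step the median added makes the miss larger, not smaller. The 91 steps counted include this step.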